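The spiro dienone, the lactam ring, the triazole ring and the aryl ring all stay the same on both sides of this step, and your question is what it costs to carry the molecule from one side to the other: `[cH:7]1[c:2](-[n:8]2[n:9]c(n[c:5]2[N:6]2C3(C=CC(C=C3)=O)OCC2=O)-c2cccc3ccccc23)[c:4](ccc1)[CH3:3]`

No bond forms or breaks: this is a rotation about the bond that joins two aromatic rings, through the plane. The moving part is the bond N8-C2, which joins a triazole nitrogen to an aryl carbon. The origin of the coordinates and energies is OrbMol v2, which is a neural network potential. Next to the axis, C5 bears a nitrogen substituent, N9 is bare, C4 bears a methyl group and C7 bears a hydrogen. Going through the plane brings C5 past C7 and N9 past C4.

The forecaster looked first at the flat form and saw two very unequal contacts. The methyl on C4 faced only the bare ring nitrogen N9, a mild meeting that might even gain a weak attraction from a methyl hydrogen. The hydrogen H7 on C7, by contrast, had to press against the fully substituted lactam nitrogen N6 and its neighbours, and the forecaster took this as the main cost. That lactam, joined to the spiro carbon, probably stood almost perpendicular to the triazole, with its carbonyl and spiro ring above and below the plane. The forecaster reasoned that the five-membered ring splayed its substituents outward, that the lactam could tilt aside and the aryl ring bend, and that conjugation between the rings returned a little energy, all of which pointed to a moderate barrier rather than a severe one. At the start, the forecaster judged, the methyl and the lactam held the rings just short of perpendicular, with the aryl ring leaning a little toward the lactam face.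

Now follow the calculated path, beginning with the rings. The angle between the two ring planes goes from about 60° in the first minimum to 1° at the saddle and to about 65° in the second minimum. The guess for the twist at the start, 75°, lay about 15° too wide. The group joined through C5-N6 turns as well. Next come the contacts at the crossing. On the edge where C5 faces C7, the closest contact at the transition state is N6···H7 at 2.21 Å. Where N9 passes C4, the nearest approach is N9···H3 at 2.48 Å. The hinge completes the geometry. N8-C2 runs from 1.43 Å in the first minimum to 1.44 Å at the transition state and to 1.43 Å in the second minimum. The angle C5-N8-C2 runs from 128° through 132° at the saddle point to 129°. The torsion C5-N8-C2-C4 measures -179° at the transition state.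

The zero is the first minimum, with gas-phase electronic energy, unless said otherwise. The answer to your question is a climb of 10.3 kcal/mol in electronic energy to the saddle point. One starting conformer stands behind the barrier. The guess of 10.0 kcal/mol for the barrier in electronic energy was 0.3 kcal/mol too low. The same saddle point presents a barrier of 11.3 kcal/mol in free energy at 298 K, low modes after Grimme. The step ends 1.0 kcal/mol above its start in electronic energy. In free energy at 298 K the end lies at 0.5 kcal/mol against the start. The potential approximates ωB97M-V/def2-TZVPD. The second minimum faces a return barrier of 9.3 kcal/mol in electronic energy. A second flat form, C5 beside C4, was left out.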